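Look at `O=[C:7]1[CH2:2]/[C:8](=C/c2ccncc2)[O:1]1>>O=[C:7]=[CH2:2].C(c1ccncc1)=[C:8]=[O:1]` and tell me: which bonds have to be made and broken? The step drawn here, read from left to right, is a [2+2] cycloreversion of a 4-alkylidene beta-lactone to two ketenes. You break two, C2-C8 and C7-O1, and you make none between atoms that were apart. What do you start from? A four-membered ring: O1 is bonded to both C7 and C8, and C2 links C7 to C8. What sits on those atoms? C7 carries a carbonyl oxygen outside the ring. C2 is a methylene carbon with its two hydrogens. C8 carries an exocyclic double bond to a carbon with one hydrogen, and that carbon bears a pyridine ring, joined through the ring carbon opposite the nitrogen. Where do the two halves end up? The C2-C7 bond rises to a double bond, and you have the parent ketene, `C=C=O`. The O1-C8 bond rises to a double bond, and you have the pyridine-bearing ketene, `[O:1]=[C:8]=Cc1ccncc1`, where C8 stands between O1 and the carbon that holds the pyridine ring. The geometries are those optimised in the gas phase, and a solvent model enters by single-point energies on them; each barrier stands above the reactant at its lowest located minimum; the barriers told here are electronic energies, all at B3LYP-D3(BJ)/def2-SVP. For this step the calculation gives a barrier of 43.5 kcal/mol in the gas phase and of 39.7 kcal/mol in a conductor-like polarizable continuum model of toluene; that makes a shift of -3.8 kcal/mol. Looking at all 55 counted steps of this class, the shifts centre on a median of -2.5 kcal/mol, with eight of ten inside -3.6 kcal/mol to -1.5 kcal/mol; this step belongs to those counted and lies below that span. Should a further step of the class come up, the barrier in the gas phase less 2.5 kcal/mol serves as the estimate of the one in the conductor-like model of toluene; the margin on that is 1.1 kcal/mol, the farthest that the span runs from its median; no error of a continuum model is in that margin, only the spread of the shift. Taking this step as the case, 43.5 kcal/mol less 2.5 kcal/mol is 41.0 kcal/mol; the calculation in the conductor-like model of toluene gives 39.7 kcal/mol, a distance of 1.3 kcal/mol, outside the margin; with nothing taken off the gap would be 3.8 kcal/mol.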